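`COc1ccc(C#Cc2cc[c:4]([C:8](=O)[N:6]3[CH2:1][CH2:7][CH2:5][C@@H:3]([O:9]C)[CH2:2]3)cc2)cc1`

A: The ring atoms C1-C7-C5-C3-C2-N6 are the part that moves, and the ring closes through the bond from N6 back to C1. Here is the whole molecule: `COc1ccc(C#Cc2cc[c:4]([C:8](=O)[N:6]3[CH2:1][CH2:7][CH2:5][C@@H:3]([O:9]C)[CH2:2]3)cc2)cc1`

B: The step is a piperidine ring moving out of its chair.

A: Groups hang on that ring at N6 and at C3. N6 bears the carbonyl carbon C8, and this amide link leads on to C4 of a benzene ring. From the far end of that ring an alkyne runs to another benzene ring with its own methoxy group. C3 bears a methoxy group through O9, and C2 lies between C3 and N6.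

B: Both energies and geometries come from the neural network potential OrbMol v2. The drawing leaves some questions open. Which way does O9 point in the chair?

A: In the chair, O9 on C3 is axial. The path starts from this chair, which need not be the lower one.

B: What shapes lie at the two ends of the step?

A: From the chair the ring goes over to a twist-boat.

B: How deep is the pucker at each point?

A: In the chair the ring's puckering amplitude is 0.56 Å, at the top 0.56 Å, in the twist-boat 0.77 Å.

B: How does N6 sit along the way?

A: The sum of the three bond angles at N6 reads 351° at the top, against about 350° in the chair and about 355° in the twist-boat.

B: Does the amide turn about C8-N6?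

A: At the top the tilt about C8-N6, counted from flat, comes to about 0°.

B: The potential approximates ωB97M-V with def2-TZVPD. What does the energy say about this step?

A: Barriers start from the starting form, as gas-phase electronic energy. The path climbs over a 9.8 kcal/mol barrier. The barrier comes from a single initial conformer.

B: The step ends 4.3 kcal/mol above its start. That leaves a barrier of 5.5 kcal/mol for the way back.

A: This is the first leg of a ring inversion; the way on to the other chair was not computed.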